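The two reactants are `C[CH:6]=[O:4]` and `[H]/N=[C:9](/C)[CH:7]=C`. In the aldehyde, C6 carries a methyl group and a hydrogen and is doubly bonded to O4. In the second reactant, C9 is the carbon of an imine group; it carries a methyl group and is singly bonded to C7, which is the inner carbon of a vinyl group. The product `[H]/N=[C:9](/C)[O:4][C@H:6](C)[CH:7]=C` has O4 and C6 set between C9 and C7. Read from the drawings, C7-C6 forms, C9-O4 forms and C9-C7 breaks, while C6-O4 drops to a single bond. The four reacting atoms make up a ring of four atoms at the transition state.

The forecaster reasoned that a four-membered arrangement would be costly. It reasoned that a firm bond between two trigonal carbons would have to be given up with no catalyst and no charge to help, so a very high barrier was expected. The forecaster thought that some relief would come from the oxygen lone pair meeting the imine carbon and from the vinyl group being a good migrating group. The forecaster judged that the overall change should offer little driving force. For the geometry, the forecaster expected the oxygen contact to C9 to be largely made and short, and it reasoned that such a contact would form readily. The migrating vinyl carbon was expected to sit between C9 and C6, with C7-C6 still long.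

The energies are electronic energies at B3LYP-D3/TZVP in the gas phase, each side as the set optimised it, each molecule on its own: the energies and the saddle point come from the RGD1 data set, which assigned the saddle point to this reaction with a trained classifier and reports no path followed from it at a DFT level. Ours are the bond orders (Wiberg, IAO basis) and the IAO charges, at B3LYP-D3(BJ)/def2-SVP on the set's geometries.

The optimised saddle point has C7-C6 at 1.78 Å and C9-O4 at 1.99 Å and C9-C7 at 1.95 Å at the transition state. For the new carbon-carbon bond, the forecast of 2.05 Å for C7-C6 was 0.27 Å too long. The forecast of 1.55 Å for C9-O4 was 0.44 Å too short. How far has each bond come? In terms of bond order, C7-C6 has made 61% of its change in bond order, and C9-O4 has made 27% of its change in bond order. The breaking bond can be set beside them: C9-C7 has made 60% of its change in bond order. On the two forming bonds: the blind forecast that C9-O4 would be further along than C7-C6 at the transition state does not hold: C7-C6 is further along than C9-O4 at the transition state. The carbonyl bond shows a bond order of 1.23 for C6-O4 at the transition state. Over the whole ring, the three forming and breaking bonds have made 49% of their change in bond order on average, and the transition state is central.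

How high does this saddle point stand? The calculation finds a barrier of 78.8 kcal/mol above the separate reactants. As to that height, the blind forecast of 70.0 kcal/mol for the barrier was 8.8 kcal/mol too low. The comparison of the two sides yields a reaction energy that comes to -11.8 kcal/mol. At this level, the product lies further below the separate reactants than the forecast of little driving force suggested. The way back has a reverse barrier above the product that comes to 90.5 kcal/mol.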